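The bonds that change in `CO[C@H:8]1[C:5](=O)[CH:6]=[C:1]1Br>>CO/[CH:8]=[C:1](\Br)[CH:6]=[C:5]=O` are C5-C8, C5-C6, C1-C8 and C6-C1. One of them is lost outright: C5-C8 breaks. No new bond forms between atoms that stand apart in the reactant. The other three remain and change their order: C5-C6 rises to a double bond, C1-C8 rises to a double bond, and C6-C1 drops to a single bond.

What does the starting structure hold? `CO[C@H:8]1[C:5](=O)[CH:6]=[C:1]1Br` is a four-membered ring of the carbons C1, C5, C6 and C8. C5 carries the ketone oxygen. C6 bears a hydrogen and is double-bonded to C1, which bears the bromine. C8 is the stereocentre: it bears the methoxy group and a hydrogen, and it links C1 to C5.

Where do the atoms end up? Cutting C5-C8 opens the ring, so the four carbons become a chain in the order C8, C1, C6, C5. No group moves from one carbon to another: the methoxy group stays on C8, the bromine stays on C1, and the oxygen stays on C5. One molecule gives one molecule, and the two structures are isomers.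

What does the product hold? `CO/[CH:8]=[C:1](\Br)[CH:6]=[C:5]=O` has a double bond between C1 and C8 at one end of the chain and a ketene unit at the other, where C5 carries two double bonds, one to C6 and one to the oxygen. The single bond C6-C1 joins the two units. C8 is a stereocentre no longer, and the methoxy group and the bromine are drawn cis across the double bond between C1 and C8.

How high is the barrier to this ring opening?

Each number in a solvent rests on single points at the gas-phase geometries, in electronic energy at B3LYP-D3(BJ)/def2-SVP, and is set against the gas phase; the barrier is counted from the minimum at the reactant end of the path; up to 0.5 kcal/mol counts as about the same.

The calculation finds a barrier of 19.1 kcal/mol in the gas phase.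

For acetonitrile, the conductor-like model raises the barrier by 0.4 kcal/mol; SMD raises it by 0.7 kcal/mol: the first counts as about the same as in the gas phase.

For toluene, the conductor-like model raises the barrier by 0.3 kcal/mol; SMD raises it by 0.7 kcal/mol: the first counts as about the same as in the gas phase.

In the conductor-like model the barrier comes out about the same in acetonitrile and in toluene: 0.1 kcal/mol apart.

The charges are IAO charges.

The labelled atoms are the four ring carbons of the reactant as drawn, C1, C5, C6 and C8: C5-C8 breaks, C5-C6 and C1-C8 rise to double bonds, and C6-C1 drops to a single bond.

Signs aside, the labelled atoms bear about as much charge at the transition state as at the reactant end of the path.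

Of every 100 steps computed alike whose labelled atoms bear about as much charge, signs aside, at the transition state, acetonitrile in the conductor-like model lowers the barrier in 51, leaves it about the same in 33 and raises it in 16: this step is one of the 33 with about the same barrier; in SMD acetonitrile raises this step's barrier.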